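Groups at the reacting atoms, as drawn in `C=[C:1](N[C:7](N)=[O:9])[C:2](C)=O>>C=[C:1]1N[C:7]1(N)[O:9][C:2](C)=O`: C1 is an alkene carbon with a methylene end, a urea nitrogen and the acetyl carbon C2; C2 is a ketone carbon with a methyl group and its own carbonyl oxygen; C7 is the urea carbon, with that same nitrogen, an amino group and the carbonyl oxygen O9. This step is classed by the bonds that change in it: a carbon-carbon bond forms, a carbon-oxygen bond forms, a carbon-carbon bond breaks and a carbon-oxygen double bond becomes a single bond; the other members are steps that start from one molecule, taken from two public data sets and computed anew, that share this pattern. For the class it counts which bonds change and which of them share an atom, nothing else in the molecule; no member has more than 10 non-hydrogen atoms.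

The reactant is an open-chain urea, one nitrogen joined to C1 of a butenone chain, and neither side of the drawing has a formal charge. C2-C1 breaks, taking the acetyl unit off C1. C2-O9 forms, which puts that acetyl carbon on the urea oxygen. C7-O9 drops to a single bond. C7-C1 forms, joining the two carbons that flank the nitrogen. At the saddle point the reacting atoms C1, C7, O9 and C2 form a ring of four atoms. The product, `C=[C:1]1N[C:7]1(N)[O:9][C:2](C)=O`, has a new three-membered ring of C1, C7 and that nitrogen. C1 now bears C7 in place of C2, and C7 is a saturated ring carbon bearing the amino group and O9. O9 is the ester oxygen of an acetate, bonded to C2.

B3LYP-D3(BJ)/def2-SVP, gas phase, for energies, geometries and harmonic frequencies alike; in this class one molecule passes through the saddle point, and both barriers count from the minimum at the reactant end of the path. No vibration is ever at rest; what all of them keep at absolute zero is the zero-point energy, and its change enters the barrier. For this step the calculation gives 92.5 kcal/mol in electronic energy and 89.6 kcal/mol with zero-point energy: its correction is -2.9 kcal/mol. 118 of this class's steps give a median correction of -2.3 kcal/mol; their middle four fifths span -3.8 kcal/mol to -1.5 kcal/mol; the step told here lies inside that range. An estimate for a further step of the class: its electronic barrier with 2.3 kcal/mol taken off, give or take 1.5 kcal/mol; at least four counted steps in five bear that out. 92.5 kcal/mol less 2.3 kcal/mol leaves 90.2 kcal/mol; computed: 89.6 kcal/mol; the gap, 0.6 kcal/mol, lies inside the margin.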